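What share of the bond changes in `C[C@H:3](c1ccoc1)[c:1]1[n:7][o:2][c:6](=O)[o:8]1>>C[C@H:3](c1ccoc1)[N:7]=[C:1]=[O:8].O=[C:6]=[O:2]` has been made at the saddle point, and where does that place this step among its like?

The bonds to be made and broken are these: C3-N7 forms, while C3-C1, N7-O2 and C6-O8 break. That makes one bond formed and three broken. Beside them, C1-O8 rises to a double bond and O2-C6 rises to a double bond. The reactant is `C[C@H](c1ccoc1)c1noc(=O)o1`, and the products are `C[C@@H](N=C=O)c1ccoc1` and `O=C=O`.

The step drawn here, read from left to right, is a loss of carbon dioxide from a dioxazolone to an isocyanate (the Lossen type).

The dioxazolone is a five-membered ring of one nitrogen, two oxygens and two carbons. Read around the ring, C1 is bonded to N7, N7 to O2, O2 to C6, C6 to O8, and O8 back to C1. C6 also carries a carbonyl oxygen outside the ring. This oxygen has no label and stays on C6 on both sides of the arrow, where it becomes one of the two oxygens of carbon dioxide, with O2 as the other.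

C1 is the ring carbon that bears the substituent, and it is joined through C3. C3 is a stereocentre. It carries a hydrogen, a methyl group and a furan ring, and the furan is attached through a ring carbon that has no bond to the furan oxygen. All three of these groups stand on C3 in the reactant and in the isocyanate. What changes at C3 is its fourth neighbour: C1 in the reactant, N7 in the product.

N7 bears no substituent in the reactant, where its neighbours are C1 and O2. In the isocyanate its neighbours are C3 and C1. C1 ends with N7 and O8 as its two neighbours, and O8 is the terminal oxygen of the isocyanate. The two ring bonds that break, N7-O2 and C6-O8, divide the ring atoms into two sets: C1, N7 and O8 go to the isocyanate, and O2 and C6 go to carbon dioxide.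

Counted from the minimum at the reactant end of the path, the energies are electronic, at B3LYP-D3(BJ)/def2-SVP in the gas phase; how far a bond has come is measured by the share made of its change in Wiberg bond order from end to end of the path.

The step has a barrier of 35.7 kcal/mol and a reaction energy of -45.5 kcal/mol.

The saddle point has C3-N7 at 2.24 Å (bond order 0.12), C3-C1 at 1.58 Å (bond order 0.79), N7-O2 at 1.93 Å (bond order 0.35) and C6-O8 at 2.13 Å (bond order 0.20).

There the four forming and breaking bonds have come 44% of their way on the mean; in its class, 206 steps computed alike, the median is 45% and eight of ten lie between 44% and 46%: this step lies at the lower edge of that span, within a point of its end.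

These steps split at their median reaction energy, -46.1 kcal/mol: the more downhill half has its saddle points at a median of 45%, the other half at 45%: within a point of each other: in this class the two halves do not part; this step is of the less downhill half.

Three classes computed alike, in the order of their median reaction energies, each with that median and with the median of how far the bonds have come at its saddle points: this step's own class, 206 steps: -46.1 kcal/mol, 45%; 91 steps of the kind a [4+2] cycloaddition of an alpha-oxoketene with a carbonyl compound to a 1,3-dioxin-4-one: -23.1 kcal/mol, 24%; 108 steps of the kind a retro-Diels-Alder loss of an alkene from a bicyclooctadiene to an arene: -5.2 kcal/mol, 51%.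

On a next step of this step's class allow for one point to either side of the class's median: eight of ten or more of its steps lie within that.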